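Two bonds to settle in `C[N:1]1C[C@H:7]1C#N>>C[NH+:1]1C[C-:7]1C#N`: N1-H7 has to form and C7-H7 has to break. A class here gathers steps in which the same bonds change; in this step a hydrogen-nitrogen bond forms and a carbon-hydrogen bond breaks; its fellow members are steps that start from one molecule, from two public data sets, recomputed here. In the steps of one class the same bonds change and the same ones share an atom; the members have at most 9 non-hydrogen atoms.

Now the drawing, for later me. The reactant `C[N:1]1C[C@H:7]1C#N` is a neutral molecule with six non-hydrogen atoms, built on a three-membered ring of one nitrogen and two carbons. N1 is the ring nitrogen: it carries a methyl group, and its other two bonds run to C7 and to the ring's methylene carbon, which has no label. All three bonds at N1 go to carbon, and N1 has no hydrogen and no formal charge. C7 is the ring carbon next to N1. It carries a cyano group and H7, and its remaining bond goes to the methylene carbon, which gives four different groups on C7, a stereocentre as drawn. H7 is the one atom that changes partner, and the two atoms involved are direct neighbours, N1 and C7, joined by a ring bond. In the product `C[NH+:1]1C[C-:7]1C#N`, the new bond is N1-H7: N1 now bears the former H7 and a formal positive charge, and C7, having lost H7, bears a formal negative charge next to its cyano group.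

Both barriers count from the minimum at the reactant end of the path, at B3LYP-D3(BJ)/def2-SVP in the gas phase, with geometries and harmonic frequencies of that level; in this class one molecule passes through the saddle point. Zero-point energy is what a molecule's vibrations keep at absolute zero; a barrier takes in its change from starting point to saddle point. The electronic barrier of this step, 73.5 kcal/mol, becomes 70.2 kcal/mol with zero-point energy: the correction amounts to -3.3 kcal/mol. The class is counted over 197 steps: their median correction is -3.7 kcal/mol, and four in five of them fall between -4.3 kcal/mol and -3.2 kcal/mol; the step told here lies inside that range. For a further step of the class: its electronic barrier less 3.7 kcal/mol, margin 0.6 kcal/mol: enough in at least four of five counted steps. For this step the median correction gives 69.8 kcal/mol, the computed barrier 70.2 kcal/mol: a gap of 0.4 kcal/mol, inside the margin.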